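A: The forecaster could see the two drawn structures, `C#C/C(C)=C/C=C=N` and `[H]/N=C1/C=CC1(C)C#C`, the bonds that change, and what was asked. It saw no energy, no length and no bond order.

B: Then start where it started. What do the drawings say?

A: Read the labelled open chain, `C#C/[C:2](C)=[CH:4]/[CH:1]=[C:3]=N`. C2 carries a methyl group and an ethynyl group and is drawn with a double bond to C4. C4 is joined to C1, and C1 is drawn with a double bond to C3, which is doubly bonded to nitrogen as well. In the ring, `[H]/N=[C:3]1/[CH:1]=[CH:4][C:2]1(C)C#C`, C2-C3 forms. The nitrogen stays outside the ring as an imine.

B: And the inner bonds?

A: C2-C4 drops to a single bond. C4-C1 rises to a double bond. C1-C3 drops to a single bond. C2 ends up with four carbon neighbours.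

B: How did the forecaster get from there to a height?

A: The forecaster reasoned that this is a four-electron ring closure in which both ends must turn as they meet. It thought that the nitrogen on C3 would help the new bond and that the slim ethynyl group on C2 would cost the approach nothing much. It expected closures of this type to ask for heating, and it guessed the barrier from that.

B: And the place of the saddle point along the way?

A: The forecaster judged that a small ring as product should give no great release of energy and might even cost some. It reasoned that the transition state would therefore lie in the middle of the coordinate. It expected the C2-C3 distance there to be about midway between the open chain's contact and the finished ring bond.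

B: Now the calculation. What convention do the energies follow?

A: For all energies, what follows is electronic energy at B3LYP-D3(BJ)/def2-SVP in the gas phase wherever nothing else is named, with each barrier counted from the minimum at the reactant end of the path. The optimised saddle point has a single imaginary frequency of 553i cm-1, and the path has a single stage. The climb comes out as a barrier of 34.8 kcal/mol in electronic energy above the minimum at the reactant end of the path at B3LYP-D3(BJ)/def2-SVP in the gas phase.

B: How does that compare?

A: The blind forecast of 32.0 kcal/mol for the barrier in electronic energy above the minimum at the reactant end of the path at B3LYP-D3(BJ)/def2-SVP in the gas phase lies 2.8 kcal/mol under the calculated value.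

B: What about the far side of the path?

A: Ring closure comes with a reaction energy of 8.0 kcal/mol in electronic energy between the minima at the two ends of the path at B3LYP-D3(BJ)/def2-SVP in the gas phase.

B: Then the geometry of the new bond.

A: The reacting atoms form a ring of four atoms at the saddle point, and the calculation finds C2-C3 at 2.17 Å at the transition state. On this distance, the forecast of 2.15 Å for C2-C3 is 0.02 Å shorter than the calculated value and counts as a hit. In the closed ring the same pair stands as C2-C3 at 1.58 Å at the product end of the path.

B: A length says only part of it. How far have the electrons moved?

A: A word on terms: by bond order is meant the Wiberg bond order in the IAO basis, by charge the IAO charge. The computed saddle point shows C2-C3 with a bond order of 0.40 at the transition state, and C2-C3 has made 40% of its change in bond order. Along the chain it has C2-C4 with a bond order of 1.24, C4-C1 with a bond order of 1.52 and C1-C3 with a bond order of 1.32.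

B: Do the charges on the two ends shift?

A: C2 carries -0.02 e on C2 at the reactant end of the path and -0.06 e on C2 at the transition state. C3 carries 0.22 e on C3 at the reactant end of the path and 0.21 e on C3 at the transition state.

B: That leaves the position of the saddle point on the path.

A: The blind forecast that the transition state would be central holds: the transition state is central.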